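Let us start where the forecaster starts, with only the drawn structures on the board. The forecaster thought of a ring closure in which the conjugated chain folds back on itself. We can follow that on the drawing. The open chain is `N/[CH:7]=[C:6](\O)[CH:2]=[O:8]`, and it runs from C7 through C6 and C2 to O8. C7 carries the amino group, C6 carries the hydroxyl group, and C2 is the aldehyde carbon. In the product `N[CH:7]1[O:8][CH:2]=[C:6]1O` the bond C7-O8 forms, and a ring of four atoms results. C6-C7 drops to a single bond, C6-C2 rises to a double bond, and C2-O8 drops to a single bond.

Now the reasoning toward the guesses. The forecaster reasoned that the amino and hydroxyl groups would stabilize the open chain through conjugation. It reasoned that this stabilization would have to be given up as the chain ends rotate. The forecaster also expected the small ring with its oxygen and its double bond to be costly. From these two points it expected a high barrier. The forecaster argued that a costly closure should have a transition state close to the product in character. It thought the chain ends would have to rotate almost into place, and that the new carbon-oxygen contact would have to be short before the ring double bond could develop. The forming bond should therefore still be longer than in the finished ring, in the forecaster's view.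

We turn to the calculation, geometry first. The four reacting atoms form the ring at the saddle point, and the path has a single stage. The calculation gives C7-O8 at 1.95 Å at the transition state, along with a single imaginary frequency of 315i cm-1. For the closed ring it gives C7-O8 at 1.50 Å at the product end of the path.

How far along are the bonds at that point? One convention before we answer: bond orders are Wiberg bond orders in the IAO basis and charges are IAO charges. The calculation gives a bond order of 0.44 for C7-O8 at the transition state, and C7-O8 has made 48% of its change in bond order. Along the rest of the chain it gives a bond order of 1.03 for C6-C7, a bond order of 1.57 for C6-C2 and a bond order of 1.28 for C2-O8.

The charges on the two ends are the next thing to write up. At the start the calculation finds C7 with a charge of 0.00 e at the reactant end of the path and O8 with a charge of -0.44 e. At the saddle point it finds C7 with a charge of 0.13 e at the transition state and O8 with a charge of -0.50 e.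

Now we need energies, and again a convention: unless something else is named, an energy here is an electronic energy at B3LYP-D3(BJ)/def2-SVP in the gas phase, and a barrier is counted from the minimum at the reactant end of the path. The calculation gives a 43.4 kcal/mol barrier in electronic energy above the minimum at the reactant end of the path at B3LYP-D3(BJ)/def2-SVP in the gas phase. For the whole step it gives a reaction energy of 35.3 kcal/mol in electronic energy between the minima at the two ends of the path at B3LYP-D3(BJ)/def2-SVP in the gas phase.

That leaves the three items to go through one by one. On the height of the climb, the blind forecast of 40.0 kcal/mol for the barrier in electronic energy above the minimum at the reactant end of the path at B3LYP-D3(BJ)/def2-SVP in the gas phase came out 3.4 kcal/mol too low. On the place of the saddle point along the path, the blind forecast that the transition state would be late does not hold: the saddle point is central. On the new bond, the blind forecast of 1.95 Å for C7-O8 at the transition state came out exactly right, which counts as a hit.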